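`COC(=O)[N-:8]/[N+:3](C)=[N:4]/C.CC(=O)O[CH:6]=[CH2:1]>>COC(=O)[N:8]1[N:3](C)[N:4](C)[CH2:1][C@@H:6]1OC(C)=O`

`C/[N:4]=[N+:3](\C)[N-:8]C(=O)C(F)(F)F.CC(=O)O[CH:6]=[CH2:1]>>CC(=O)O[C@H:6]1[N:8](C(=O)C(F)(F)F)[N:3](C)[N:4](C)[CH2:1]1`

Read from left to right, both reactions drawn here are of one class: each is a 1,3-dipolar cycloaddition of an azimine to an alkene.

The alkene is the same in the methoxycarbonyl member and the trifluoroacetyl member: vinyl acetate, in which C6 bears the acetoxy group, C1 is the methylene end, and C1 and C6 are joined by the double bond. The azimine has the same core in both members, a chain of three nitrogens. Its central atom, N3, carries a methyl group and a formal positive charge. N4, at one end of the chain, carries a methyl group and is joined to N3 by a double bond. N8, at the other end, carries a formal negative charge and the group that varies. Two bonds form in each reaction, N4-C1 and N8-C6. N4-N3 drops to a single bond, and so does C1-C6. As drawn, no two atoms bonded in the reactants are parted in the product. The one group that is changed sits on N8: a methoxycarbonyl group in one member, a trifluoroacetyl group in the other. N8 gains a bond to C6, so the changed group stands directly on a reacting atom. Each product is a neutral, saturated ring of five atoms, three nitrogens and two carbons. The ring runs N8, N3, N4, C1, C6 and closes back on N8, with methyl groups on N3 and N4, the acetoxy group on C6 and the changed group on N8.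

For either member a barrier is the height above the separated molecules; both kinds of energy rest on the geometries computed at B3LYP-D3(BJ)/def2-SVP, and the harmonic frequencies are computed there too; two barriers that lie 1.0 kcal/mol or less apart count as too close to call; all barriers here come from one level, B3LYP-D3(BJ)/def2-SVP, in the gas phase; 298.15 K and 1 atm, ideal gas, are the conditions of the free energies; two freely moving molecules have become one body at the saddle point, which trades translation and rotation for vibration, and the free energy counts this trade where the electronic energy does not.

For the methoxycarbonyl member the barrier in electronic energy is 3.9 kcal/mol, for the trifluoroacetyl member it is 6.1 kcal/mol; between the two lies a gap of 2.2 kcal/mol, the methoxycarbonyl member being the lower.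

The methoxycarbonyl member comes to a barrier of 19.2 kcal/mol in free energy, the trifluoroacetyl member to one of 22.3 kcal/mol; between the two lies a gap of 3.1 kcal/mol, the methoxycarbonyl member being the lower.

With the change of the kind of energy the methoxycarbonyl member's barrier moves by +15.3 kcal/mol and the trifluoroacetyl member's by +16.2 kcal/mol; with its sign, as the trifluoroacetyl member's barrier less the methoxycarbonyl member's, the gap reads +2.2 kcal/mol and then +3.1 kcal/mol: a move of 0.9 kcal/mol.

For the 189 pairs counted in this class, which 162 reactions make up, a barrier's move has a median size of 15.6 kcal/mol, a gap's move one of 0.5 kcal/mol, and eight of ten gaps move by no more than 1.0 kcal/mol; the order that is called in electronic energy, in 117 pairs, stands in free energy in 98, is turned round in none and is too close to call in 19; this pair is one of those counted.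

Where a further pair of the class comes in, the gap in electronic energy stands for the gap in free energy, give or take 1.0 kcal/mol in eight cases of ten; a single barrier is another matter: its median move, 15.6 kcal/mol, is at least twice the gap's, 0.5 kcal/mol; these numbers are on the change of the kind of energy alone, not on how true the harmonic treatment is.

With 0.9 kcal/mol, the move of this pair's gap lies within the 1.0 kcal/mol that eight of ten keep; the pair's order holds: the methoxycarbonyl member has the lower barrier in electronic energy and in free energy.

How often such an estimate holds was counted on some computed cases of the class; for further cases it may hold less often.

Outside that comparison, on the same geometries, the more reliable ωB97M-V/def2-TZVP gives electronic barriers of 11.3 kcal/mol for the methoxycarbonyl member and 15.5 kcal/mol for the trifluoroacetyl member.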